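How does this sulfur compound come apart, and what does the step cost?

Start with the drawing: `C[S@:4](=[O:3])[S:8][CH2:6]C#N>>C[S:4][OH:3].N#C[CH:6]=[S:8]`. S4 carries a methyl group and the oxygen O3, and it is bonded to another sulfur, S8. S8 is bonded to C6, and C6 bears the cyano group and the hydrogen H6. Reading across the arrow, H6-O3 forms, while H6-C6 and S8-S4 break. C6-S8 rises to a double bond, and S4-O3 drops to a single bond. The step drawn here, read from left to right, is a syn elimination of a thiosulfinate over five centres, giving a thiocarbonyl compound and a sulfenic acid.

Now take what one would expect from the structures alone. The forecaster reasoned that the cyano group would acidify H6 and that it would conjugate with the developing carbon-sulfur double bond. It argued that the sulfinyl oxygen would be a reasonably good internal base. It thought the sulfur-sulfur bond would be weak and cheap to cleave. These effects should ease the barrier. At the saddle point the hydrogen was expected to sit somewhat closer to the oxygen it moves toward. The sulfur-sulfur bond was expected to be stretched but unbroken there. The forecaster reasoned that the acidified hydrogen would move first and that the weak sulfur-sulfur bond would open only as the carbon-sulfur double bond developed, so the hydrogen transfer should be the more advanced part.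

Let us go to the structures themselves. The reactant has H6-C6 measuring 1.11 Å at the reactant end of the path and S8-S4 measuring 2.25 Å. The reacting atoms S4, O3, H6, C6 and S8 form a ring of five atoms at the transition state. The optimised saddle point has H6-O3 at 1.20 Å and H6-C6 at 1.42 Å and S8-S4 at 2.47 Å at the transition state. For the carbon-hydrogen distance, the forecast of 1.38 Å for H6-C6 came out 0.04 Å too short, which counts as a hit. The forecast of 2.55 Å for S8-S4 came out 0.08 Å too long, which counts as a hit.

What moves at that point? The saddle point carries a single imaginary frequency of 1193i cm-1, and of the stretching of the three forming and breaking bonds in the imaginary mode, H6-C6 makes up 54%. Of the stretching of the three forming and breaking bonds in the imaginary mode, H6-O3 makes up 46%, and of the stretching of the three forming and breaking bonds in the imaginary mode, S8-S4 makes up 0%.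

How far has each bond come? The bond orders are of Wiberg's kind, in the IAO basis and the charges are IAO charges, at B3LYP-D3(BJ)/def2-SVP. In the calculation, H6-C6 has covered 59% of the way to its product bond order at the transition state, and S8-S4 has covered 43% of the way to its product bond order. The blind forecast that H6-C6 would be further along than S8-S4 at the transition state holds: at the transition state, H6-C6 is further along than S8-S4. On the hydrogen's two bonds, H6-O3 has covered 58% of the way to its product bond order at the transition state, and along the path H6-C6 and H6-O3 change together. The ring's other two bonds show a bond order of 1.26 for C6-S8 at the transition state and a bond order of 1.10 for S4-O3. On average the three forming and breaking bonds stand at 53% of their change in bond order, and the saddle point is central. Along the path the bonds change in one stage.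

That leaves the energy. Energies are given in electronic energy at ωB97M-V/def2-TZVP//B3LYP-D3(BJ)/def2-SVP in the gas phase, unless something else is named, and a barrier is counted from the minimum at the reactant end of the path. The climb comes out as a barrier in electronic energy above the minimum at the reactant end of the path at ωB97M-V/def2-TZVP//B3LYP-D3(BJ)/def2-SVP in the gas phase that comes to 22.1 kcal/mol. The blind forecast of 24.0 kcal/mol for the barrier in electronic energy above the minimum at the reactant end of the path at ωB97M-V/def2-TZVP//B3LYP-D3(BJ)/def2-SVP in the gas phase came out 1.9 kcal/mol too high, which counts as a hit. The step closes with a reaction energy in electronic energy between the minima at the two ends of the path at ωB97M-V/def2-TZVP//B3LYP-D3(BJ)/def2-SVP in the gas phase that comes to 20.1 kcal/mol.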